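Looking at `C=C(N)[C:3](=O)[C:2](=[O:7])[NH:9]O` on the board, the forecaster pictured one thing at once, a shift of the nitrogen from one carbonyl carbon to its neighbour with carbon monoxide leaving in the same motion. Let us read the drawing ourselves. N9 carries a hydroxyl group and is bonded to C2. C2 bears O7 and is bonded to C3, and C3 is the ketone carbon that holds the amino-substituted vinyl group. To reach `C=C(N)[C:3](=O)[NH:9]O` and `[O+:7]#[C-:2]`, N9-C3 forms, C2-C3 breaks and N9-C2 breaks.

The forecaster reasoned that N9 would sit as a bridge between C2 and C3 in a tight arrangement of three centres. It reasoned that such a shift should be costly because the migrating group would be shared between two carbons while the departing fragment would not yet enjoy its triple bond. The forecaster thought that the lone pair on N9 should let it bridge reasonably well, and that this should ease the climb relative to a migrating carbon or hydrogen. It thought, probably mistakenly, that the enamine fragment on C3 would push electron density toward that carbonyl and would steady any positive character there; the fragment is cross-conjugated, so the amino lone pair feeds the terminal vinyl carbon and not C3. With the triple bond expected only past the top, the forecaster concluded that the barrier would stay high all the same. It expected C2-C3 to be stretched but still intact, N9-C3 to be partly made, and the saddle point to be central.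

Now we let the calculation speak, geometry to begin with. The three atoms N9, C2 and C3 do form a ring at the saddle point, with O7 outside it. In the reactant minimum we start with C2-C3 at 1.54 Å at the reactant end of the path and N9-C2 at 1.34 Å. At the top, the optimised structure has N9-C3 at 1.63 Å at the transition state. On this new bond, the forecast of 1.85 Å for N9-C3 is 0.22 Å longer than the calculated value. Next to it we find C2-C3 at 1.62 Å. The forecast of 2.05 Å for C2-C3 is 0.43 Å longer than the calculated value. The third edge of the ring shows N9-C2 at 1.80 Å, and the motion across the top has a single imaginary frequency of 464i cm-1.

How far has each bond come? A word on bookkeeping here: the charges are IAO charges and the bond orders are of Wiberg's kind, in the IAO basis, at B3LYP-D3(BJ)/def2-SVP. By that count N9-C3 has covered 57% of the way to its product bond order at the transition state, and C2-C3 has covered 21% of the way to its product bond order. For the bond that lets the nitrogen go, N9-C2 has covered 62% of the way to its product bond order. We also note that on average the three forming and breaking bonds stand at 46% of their change in bond order. As to where the saddle point lies along the path, the blind forecast that the transition state would be central holds: the saddle point is central.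

That leaves the height. We fix our convention: unless something else is named, an energy here is an electronic energy at ωB97M-V/def2-TZVP on geometries from B3LYP-D3(BJ)/def2-SVP in the gas phase, and a barrier is counted from the minimum at the reactant end of the path. The two ends of the path are separated by a -0.9 kcal/mol reaction energy in electronic energy between the minima at the two ends of the path at ωB97M-V/def2-TZVP//B3LYP-D3(BJ)/def2-SVP in the gas phase. For the climb itself the computed result is a barrier of 61.0 kcal/mol in electronic energy above the minimum at the reactant end of the path at ωB97M-V/def2-TZVP//B3LYP-D3(BJ)/def2-SVP in the gas phase. Set against that number, the blind forecast of 52.0 kcal/mol for the barrier in electronic energy above the minimum at the reactant end of the path at ωB97M-V/def2-TZVP//B3LYP-D3(BJ)/def2-SVP in the gas phase lies 9.0 kcal/mol under the calculated value.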